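How far along its path does the saddle point of this step lie, and where does that stand among steps of its class?

Let us begin with the bonds that have to be made and broken, and read their atom labels off the reaction as drawn: `Fc1c(F)c(F)c([C:3](=[O:8])[N-:9][N+:5]#[C:1]c2ccccc2)c(F)c1F>>Fc1c(F)c(F)c(-[c:3]2[o:8][c:1](-c3ccccc3)[n:5][n:9]2)c(F)c1F`. As drawn, from left to right, this step is a ring closure of an N-acyl nitrile imine to a 1,3,4-oxadiazole.

One bond has to be made, and that is C1-O8, a new bond between a carbon and the carbonyl oxygen. No bond has to be broken outright: every pair of atoms joined in the reactant stays joined in the product. Three other bonds change their order. C3-O8 is drawn double in the reactant, and it drops to a single bond in the product. C1-N5 is drawn triple in the reactant and stands as a ring bond in the product. N9-C3 is drawn single in the reactant, and it gains double-bond character in the product.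

Now walk along the reactant from one end. A benzene ring carrying five fluorine atoms is bonded to C3. C3 is the carbonyl carbon, double-bonded to O8 and single-bonded to N9. N9 carries a formal negative charge and is bonded to N5. N5 carries a formal positive charge and is triple-bonded to C1. C1 carries a phenyl group. So O8, C3, N9, N5 and C1 form an open chain, with O8 at one end and C1 at the other, and the two formal charges cancel in a neutral molecule.

The new bond C1-O8 joins the two ends of that chain, so a ring closes. The product holds a five-membered ring. Going round it, the atoms are O8, C1, N5, N9 and C3, and back to O8, and no formal charge remains.

The groups on the reacting atoms stay where they are. C3 keeps its fluorinated ring, with a fluorine atom on each of the two ring carbons next to the one bonded to C3. C1 keeps its phenyl group, which bears no fluorine. N5 and N9 carry no substituent at all, in the reactant or in the product.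

Counted from the minimum at the reactant end of the path, the energies are electronic, at B3LYP-D3(BJ)/def2-SVP in the gas phase; how far a bond has come is measured by the share made of its change in Wiberg bond order from end to end of the path. The barrier comes to 7.1 kcal/mol, the reaction energy to -31.6 kcal/mol. The saddle point has C1-O8 at 2.30 Å (bond order 0.21). At the saddle point the forming bond has come 16% of its way; its class, 44 steps computed alike, has a median of 16%, with eight of ten from 16% to 17%: this step lies at the lower edge of that span, within a point of its end. Cut in two at their median reaction energy, -31.9 kcal/mol, these steps stand so: the more downhill half has its saddle points at a median of 16%, the other half at 17%: within a point of each other: in this class the two halves do not part; this step is of the less downhill half. Taken class by class, 116 classes computed alike: the classes' saddle points lie at a median of 27% in the third with the most downhill median reaction energies (-107.7 kcal/mol to -31.9 kcal/mol), 40% in the middle third, 51% in the third at the uphill end (-6.0 kcal/mol to +37.8 kcal/mol); this step's class, at -31.9 kcal/mol, belongs to the first third; for related steps textbooks know this direction, the more downhill the earlier the saddle point, as the Hammond postulate. Within one point of the median of this step's class: there lie eight of ten or more of its steps, and so much a next step of the class has to allow for. On the same geometries the more reliable ωB97M-V/def2-TZVP gives this step a reaction energy of -39.2 kcal/mol. At ωB97M-V/def2-TZVP the median reaction energy for this step's class would be about -41 kcal/mol in place of -31.9 kcal/mol.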